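`C[C@H:2]1[S:1][CH:6]=[C:3]1c1ccco1>>C/[CH:2]=[C:3](\c1ccco1)[CH:6]=[S:1]`

`C[C@@H:2]1[S:1][CH:6]=[C:3]1CC#N>>C/[CH:2]=[C:3](\CC#N)[CH:6]=[S:1]`

One class holds both reactions shown: taken from left to right as drawn, either one is a four-electron ring opening of a 2H-thiete.

One group differs between the two structures: C3 carries a 2-furyl ring in the 2-furyl member and a cyanomethyl group in the cyanomethyl member. Left-hand side of both members: a four-membered ring of one sulfur and three carbons, with one double bond in the ring and a methyl group on its saturated carbon. Right-hand side of both members: an open chain with two double bonds, one of them between carbon and sulfur at the chain end. Labels for the ring as drawn: S1 is bonded to C2 and C6, and C3 closes the ring between C2 and C6. S1-C2 breaks, and that is the one bond gone from the drawing. S1-C6 rises to a double bond. C3-C2 rises to a double bond. C6-C3 drops to a single bond. Now the position of the varied group: on both sides it is attached directly to C3, an atom whose bonds change, and the neighbours C2 and C6 change bonds as well. In the cyanomethyl member a methylene carbon makes the attachment, with the cyano group one atom beyond it. In the 2-furyl member a ring carbon of the furan makes it.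

Lower means more negative or less positive, and a lower member is named only where the two differ by more than 1.0 kcal/mol; structures are not part of the comparison: reactants and products are those optimised at B3LYP-D3(BJ)/def2-SVP for both levels; the reaction energies compared are electronic ones, for the gas phase; a reaction energy is, for both members, the difference between the reactant and the product, each at its lowest located minimum, left-hand side subtracted from right-hand side.

The 2-furyl member's reaction energy at B3LYP/def2-SVP amounts to -3.8 kcal/mol, the cyanomethyl member's to -9.6 kcal/mol; the two differ by 5.8 kcal/mol, with the cyanomethyl member the lower.

Taken at B3LYP-D3(BJ)/def2-SVP, the reaction energy is -4.2 kcal/mol in the 2-furyl member's case and -9.6 kcal/mol in the cyanomethyl member's, so that the cyanomethyl member lies 5.4 kcal/mol lower.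

On paper, the cyanomethyl member's reaction forwards and the 2-furyl member's backwards add up to an exchange, whose energy is the cyanomethyl member's reaction energy less the 2-furyl member's.

Between B3LYP/def2-SVP and B3LYP-D3(BJ)/def2-SVP the shifts in reaction energy are -0.4 kcal/mol for the 2-furyl member, 0.0 kcal/mol for the cyanomethyl member; that takes the difference from -5.8 kcal/mol to -5.4 kcal/mol: a change of 0.4 kcal/mol.

For 54 pairs from 45 reactions of the class, the median shift of a reaction energy is 1.0 kcal/mol in size, the median change of a difference 0.5 kcal/mol; eight in ten differences change by 0.7 kcal/mol or less; ranking is possible at B3LYP/def2-SVP for 37 pairs: at B3LYP-D3(BJ)/def2-SVP the ranking comes out the same in 36, opposite in none, too close to call in 1; this pair was itself counted.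

In the case of one more pair from this class, the difference at B3LYP/def2-SVP serves as the estimate at B3LYP-D3(BJ)/def2-SVP, to within 0.7 kcal/mol eight times out of ten; of the 37 ranked pairs the ranking survives in 36; for a single reaction energy the median shift is 1.0 kcal/mol, two times the difference's 0.5 kcal/mol or more; whether either level is right in itself, these counts do not say.

Held against that rule, this pair's difference changes by 0.4 kcal/mol, within the rule's 0.7 kcal/mol; the cyanomethyl member stays the lower member, at B3LYP/def2-SVP and at B3LYP-D3(BJ)/def2-SVP.

How often such an estimate holds was counted on some computed cases of the class; for further cases it may hold less often.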